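`[CH:3]#[N+:5][O-:6].C[C:8](C)=[CH2:7]>>C[C:8]1(C)[CH:3]=[N:5][O:6][CH2:7]1`

`Br[C:3]#[N+:5][O-:6].C[C:8](C)=[CH2:7]>>C[C:8]1(C)[C:3](Br)=[N:5][O:6][CH2:7]1`

Each of the two reactions drawn here, read from left to right, is a 1,3-dipolar cycloaddition of a nitrile oxide to an alkene.

Same in both the hydrogen member and the bromo member: the alkene partner, with two methyl groups on C8 and a bare methylene end at C7. Same again: the nitrile oxide chain of C3, N5 and O6, where C3 is triple-bonded to N5, N5 carries the formal plus charge and O6 the formal minus. Two bonds form in each reaction, C3-C8 and O6-C7. No drawn bond breaks. C3-N5 drops to a double bond and C8-C7 drops to a single bond. The one group that changes sits directly on C3, an atom that takes on a new bond: a hydrogen atom in the hydrogen member, a bromine atom in the bromo member. Each product is a five-membered ring of C3, N5, O6, C7 and C8, and C3 keeps its group there.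

No lower barrier is named where the two lie within 1.0 kcal/mol; every barrier below is an electronic energy at B3LYP-D3(BJ)/def2-SVP; no structure is optimised anew in the solvent model: the geometries are the gas-phase ones; the two barriers have the same kind of zero: the separated molecules.

The hydrogen member comes to a barrier of 14.1 kcal/mol in the gas phase, the bromo member to one of 7.9 kcal/mol; the bromo member's is the lower by 6.2 kcal/mol.

In a conductor-like polarizable continuum model of acetonitrile the barrier is 15.5 kcal/mol for the hydrogen member and 9.6 kcal/mol for the bromo member; between the two lies a gap of 5.9 kcal/mol, the bromo member being the lower.

The hydrogen member's barrier moves by +1.4 kcal/mol from the gas phase to the conductor-like model of acetonitrile, the bromo member's by +1.7 kcal/mol; taken as the bromo member's barrier less the hydrogen member's, the gap is -6.2 kcal/mol in the gas phase and -5.9 kcal/mol in the conductor-like model of acetonitrile, a move of 0.3 kcal/mol.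

Taking the counted pairs of the class together, 847 pairs of 938 reactions, the median size of a barrier's move is 1.6 kcal/mol, that of a gap's move 0.3 kcal/mol; 0.7 kcal/mol or less is the move of eight gaps in ten; where the gap is called in the gas phase, in 475 pairs, the order holds in the conductor-like model of acetonitrile in 414, turns in 1 and is too close to call in 60; this pair is among those counted.

For a further pair of this class, the gap in the gas phase stands for the gap in the conductor-like model of acetonitrile, give or take 0.7 kcal/mol in eight cases of ten; a single barrier is another matter: its median move, 1.6 kcal/mol, is at least twice the gap's, 0.3 kcal/mol; these numbers leave aside how near the continuum model comes to the truth.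

For this pair the gap's move is 0.3 kcal/mol: within the 0.7 kcal/mol that covers eight cases of ten; the order of the two holds, with the bromo member the lower in the gas phase as in the conductor-like model of acetonitrile.

How often such an estimate holds was counted on some computed cases of the class; for further cases it may hold less often.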